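`C[c:4]1c(=O)o[cH:3][cH:6][cH:7]1.FC(F)(F)[C:1]#[CH:5]`

C4-C1 and C3-C5 are the two bonds to be made in `C[c:4]1c(=O)o[cH:3][cH:6][cH:7]1.FC(F)(F)[C:1]#[CH:5]>>C[C@@:4]12C(=O)O[C@@H:3]([CH:6]=[CH:7]1)[CH:5]=[C:1]2C(F)(F)F`, and no bond is drawn as broken. The ring partner `C[c:4]1[cH:7][cH:6][cH:3]oc1=O` has six ring atoms, with a methyl group on C4 and the ring oxygen on C3. Along the way C4-C7 and C6-C3 drop to single bonds, and C7-C6 rises to a double bond. C1-C5, a triple bond in the open partner, is drawn as a double bond in the product `C[C@@]12C=C[C@@H](C=C1C(F)(F)F)OC2=O`.

What is changed, and where does it sit? The trifluoromethyl member starts from `[CH:5]#[C:1]C(F)(F)F`, the methylthio member from `[CH:5]#[C:1]SC`. The group stands on C1, directly on one end of the new bond C4-C1, and the ring partner stays as it was.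

What does this swap do to the barrier? What follows is electronic energy at ωB97M-V/def2-TZVP on geometries from B3LYP-D3(BJ)/def2-SVP in the gas phase wherever nothing else is named, with each barrier counted from the separated molecules. From the trifluoromethyl member to the methylthio member the barrier in electronic energy above the separated molecules at ωB97M-V/def2-TZVP//B3LYP-D3(BJ)/def2-SVP in the gas phase goes up by 2.2 kcal/mol, from 20.9 kcal/mol to 23.1 kcal/mol. The geometries' own level supplies a second pair of barriers: the barrier in electronic energy above the separated molecules at B3LYP-D3(BJ)/def2-SVP in the gas phase for the trifluoromethyl member, 15.8 kcal/mol, and that for the methylthio member, 15.2 kcal/mol, are about the same.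

Where on the path does each transition state stand? The transition state is early in both members. The charges are IAO charges and the bond orders are of Wiberg's kind, in the IAO basis, at B3LYP-D3(BJ)/def2-SVP.

How long is C4-C1, the bond at the carbon that carries the group? C4-C1 at the transition state of the trifluoromethyl member, 2.40 Å, is shorter than that bond at the transition state of the methylthio member, 2.77 Å.

And C3-C5, the bond at the other end of the partner? C3-C5 at the transition state of the methylthio member, 1.95 Å, is shorter than that bond at the transition state of the trifluoromethyl member, 2.14 Å.

Which of the two bonds has come further in the methylthio member? At the transition state of the methylthio member, C3-C5 is further along than C4-C1.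

Where does the step end for each member? The reaction energy in electronic energy between the separate, relaxed molecules of the two sides at ωB97M-V/def2-TZVP//B3LYP-D3(BJ)/def2-SVP in the gas phase for the methylthio member, -36.9 kcal/mol, is higher than that for the trifluoromethyl member, -43.9 kcal/mol.

What charge sits on the two carbons of the open partner? On these atoms, the charge on C1 at the transition state of the trifluoromethyl member, -0.12 e, is more positive than that at the transition state of the methylthio member, -0.20 e, and the charge on C5 at the transition state of the trifluoromethyl member, -0.16 e, is more positive than that at the transition state of the methylthio member, -0.19 e.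

What about the ring carbons? At the ring end of C3-C5, the charge on C3 at the transition state of the trifluoromethyl member, 0.10 e, and that at the transition state of the methylthio member, 0.11 e, are about the same. At the ring end of C4-C1, the charge on C4 at the transition state of the methylthio member, -0.06 e, is more negative than that at the transition state of the trifluoromethyl member, -0.01 e.

Does the charge on C4 go along with the barrier in this pair?

In this pair the lower barrier in electronic energy above the separated molecules at ωB97M-V/def2-TZVP//B3LYP-D3(BJ)/def2-SVP in the gas phase goes with the less negative charge on C4 at the transition state.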